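`C1CC1/[CH:5]=[CH:4]\[CH2:9][O:7][CH:6]=[CH2:1]>>C1CC1[C@@H:5]([CH2:1][CH:6]=[O:7])[CH:4]=[CH2:9]`

`N#CC/[CH:5]=[CH:4]\[CH2:9][O:7][CH:6]=[CH2:1]>>N#CC[C@@H:5]([CH2:1][CH:6]=[O:7])[CH:4]=[CH2:9]`

The two reactions shown share their class: either one, taken from left to right as drawn, is a Claisen-type [3,3]-sigmatropic rearrangement of an allyl vinyl or allyl aryl ether, sulfide or amine.

One group is swapped between these two drawings: the cyclopropyl member has a cyclopropyl ring on C5, and the cyanomethyl member has a cyanomethyl group there. The left-hand side of each reaction is an allyl vinyl ether, with O7 bridging the vinyl carbon C6 and the allylic carbon C9. The right-hand side of each is an open-chain aldehyde with a terminal alkene. In both reactions C1-C5 is a new bond on the right-hand side, and O7-C9 is lost. C6-O7 rises to a double bond, and C9-C4 rises to a double bond. C1-C6 drops to a single bond, and C4-C5 drops to a single bond. On both sides of both reactions the swapped group is bonded directly to C5, one of the atoms whose bonds change.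

Right-hand side less left-hand side, taken between the reactant and the product, each at its lowest located minimum: that is either member's reaction energy; the structures of reactants and products were optimised once, at B3LYP-D3(BJ)/def2-SVP, and both levels use them; the reaction energies compared are electronic ones, for the gas phase; two reaction energies within 1.0 kcal/mol of each other are too close to call; otherwise the more negative one is named as the lower.

The cyclopropyl member's reaction energy at M06-2X/def2-TZVP amounts to -13.0 kcal/mol, the cyanomethyl member's to -17.1 kcal/mol; the cyanomethyl member's reaction energy is the lower of the two, by 4.1 kcal/mol.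

For the reaction energy at ωB97M-V/def2-TZVP the calculation returns -15.9 kcal/mol for the cyclopropyl member and -19.7 kcal/mol for the cyanomethyl member, so that the cyanomethyl member lies 3.8 kcal/mol lower.

The difference, the cyanomethyl member's reaction energy less the cyclopropyl member's, is what a formal exchange would cost or give: the cyanomethyl member's reaction forwards together with the cyclopropyl member's backwards.

From M06-2X/def2-TZVP to ωB97M-V/def2-TZVP, -2.9 kcal/mol is the shift of the cyclopropyl member's reaction energy and -2.6 kcal/mol that of the cyanomethyl member's; the difference reads -4.1 kcal/mol at M06-2X/def2-TZVP and -3.8 kcal/mol at ωB97M-V/def2-TZVP and so changes by 0.3 kcal/mol.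

Within the class (1,459 counted pairs from 1,490 reactions), a pair's difference changes by a median of 0.3 kcal/mol, against 2.6 kcal/mol for a reaction energy alone, both as sizes; in eight pairs out of ten the change is 0.5 kcal/mol or less; ranking is possible at M06-2X/def2-TZVP for 1,037 pairs: at ωB97M-V/def2-TZVP the ranking comes out the same in 982, opposite in none, too close to call in 55; this pair was itself counted.

If the pair is a new one of this class, the difference at M06-2X/def2-TZVP is kept as the estimate at ωB97M-V/def2-TZVP, with 0.5 kcal/mol either way covering eight cases out of ten; the lower member stays the lower in 982 of 1,037 pairs that can be ranked; the 0.3 kcal/mol of a difference compares with 2.6 kcal/mol for a reaction energy on its own: at least double; the counts compare one setting with the other and give no verdict on either level.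

For this pair the rule is off by 0.3 kcal/mol, a miss within the 0.5 kcal/mol that covers eight pairs in ten; at M06-2X/def2-TZVP as at ωB97M-V/def2-TZVP, the lower reaction energy belongs to the cyanomethyl member.

How often such an estimate holds was counted on some computed cases of the class; for further cases it may hold less often.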